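Look at the substitution before anything else. In `O=[C:4]1[CH2:5][C@:9](c2ccccc2)(c2ccc(F)cc2)[O:6]1` the carbon C9 carries two aryl groups, a plain phenyl ring and a phenyl ring with fluorine at its para position, and it is also bonded to the ring oxygen O6 and to the methylene carbon C5. Those four different groups make C9 a stereocentre, and the drawing gives it a defined configuration. Next door, C5 is a bare methylene carbon with two hydrogens and no other substituent. C4 is the carbonyl carbon of the lactone: it holds the exocyclic oxygen and is bonded to C5 and O6. O6 carries nothing beyond its two ring bonds. The lactone ring has four members, three carbons and one oxygen.

The reaction as drawn is `O=[C:4]1[CH2:5][C@:9](c2ccccc2)(c2ccc(F)cc2)[O:6]1>>O=[C:4]=[CH2:5].Fc1ccc([C:9](c2ccccc2)=[O:6])cc1`.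

As drawn, from left to right, this step is a [2+2] cycloreversion of a beta-lactone to a ketene and a carbonyl compound.

Taking the drawing apart bond by bond, C5-C9 breaks and O6-C4 breaks. These two ring bonds share no atom. The other two ring bonds stay: C5-C4 rises to a double bond and C9-O6 rises to a double bond. No new bond forms between atoms that were apart in the reactant, and no bond to hydrogen changes. The ring atoms leave in pairs. C4 and C5 go off as `[CH2:5]=[C:4]=O`, with the exocyclic oxygen still on C4 and the two hydrogens still on C5. C9 and O6 go off as `[O:6]=[C:9](c1ccccc1)c1ccc(F)cc1`, a diaryl ketone whose carbonyl carbon is C9 and whose carbonyl oxygen is O6. The phenyl ring and the fluorophenyl ring stay on C9 from start to end, and the fluorine stays on its ring. With three groups left on it, two aryl rings and O6, C9 is a stereocentre no longer. The two breaking bonds differ in what they join: C5-C9 runs from the methylene carbon to the diaryl carbon, and O6-C4 runs from the ring oxygen to the carbonyl carbon.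

A bond's progress is the share made of its change in Wiberg bond order from end to end of the path; the energies, electronic, in the gas phase, at B3LYP-D3(BJ)/def2-SVP, count from the minimum at the reactant end of the path. The step has a barrier of 41.6 kcal/mol and a reaction energy of +17.3 kcal/mol. The saddle point in numbers: C5-C9 2.42 Å (bond order 0.32) and O6-C4 1.52 Å (bond order 0.73). The 143 steps of its class, computed alike, have a median of 62% for how far the two breaking bonds have come at the saddle point, and eight of ten lie between 55% and 68%; here it is 49% on the mean: this step lies under the lower end of that span. Of these steps the half with a reaction energy of +25.4 kcal/mol or under has its saddle points at a median of 57%, the other half at 65%: in this class the bonds have come less far at the saddle points of the less uphill steps; this step is of the less uphill half. Beside two other classes computed alike, from the most downhill on, each with its median reaction energy and the median of how far the bonds have come at its saddle points: 158 steps of the kind a 1,3-dipolar cycloaddition of an azimine to an alkyne: -51.5 kcal/mol, 30%; 43 steps of the kind a retro-Diels-Alder loss of an alkene from a bicyclooctadiene to an arene: -10.3 kcal/mol, 50%; this step's own class, 143 steps: +25.4 kcal/mol, 62%. Eight of ten or more of the steps of this step's class keep within 7 points of its median; allow for as much on a next step of the class; less far the less uphill that next step is. This step's barrier is better taken from ωB97M-V/def2-TZVP, which on the same geometries gives 50.6 kcal/mol.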